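`COC(=O)[C:4]1=[C:8](C#N)[C@H:6]2O[C@@H:3]1[CH:5]=[CH:2]2>>COC(=O)[C:4]#[C:8]C#N.o1[cH:6][cH:2][cH:5][cH:3]1`

`COc1ccccc1[C:4]1=[C:8](C#N)[C@H:6]2O[C@@H:3]1[CH:5]=[CH:2]2>>COc1ccccc1[C:4]#[C:8]C#N.o1[cH:6][cH:2][cH:5][cH:3]1`

Each of the two reactions drawn here, read from left to right, is a retro-Diels-Alder loss of an alkyne from a 7-oxanorbornadiene to a furan.

What stays the same in both reactions is the bicyclic core and the set of bonds that change in it. Each reactant is built on a six-membered carbocycle spanned by a single oxygen bridge. The bridgehead carbons are C3 and C6, and the bridge oxygen is attached to both. Two links of two carbons run between the bridgeheads: C5 and C2 on one side, joined by a double bond, and C4 and C8 on the other, also joined by a double bond. C3 is bonded to C4 and C5, and C6 to C8 and C2. C8 carries a cyano group in the methoxycarbonyl member and in the 2-methoxyphenyl member alike.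

C6-C8 breaks and C3-C4 breaks, and no new bond joins atoms that were apart. C4-C8, drawn double in the reactant, is drawn triple in the alkyne. C6-C2 rises to a double bond, C5-C3 rises to a double bond, and C2-C5 drops to a single bond in the Kekulé drawing of the furan.

The one group that is changed sits on C4, an end of the breaking C3-C4 bond. In the methoxycarbonyl member, C4 carries a methyl ester attached through its carbonyl carbon. In the 2-methoxyphenyl member, C4 carries a benzene ring attached directly, with a methoxy group on the ring carbon next to the point of attachment.

The products are furan, the same in both reactions and made of C6, C2, C5, C3 and the bridge oxygen, and an alkyne with the cyano group on C8 and the changed group on C4.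

The energies in both media rest on the geometries optimised in the gas phase; the kind of energy and the level stay the same throughout: electronic energy, at B3LYP-D3(BJ)/def2-SVP; a barrier means, for both members, the height above the reactant at its lowest located minimum; at 1.0 kcal/mol or less a gap counts as too close to call.

For the methoxycarbonyl member the barrier in the gas phase is 30.8 kcal/mol, for the 2-methoxyphenyl member it is 33.4 kcal/mol; the gap is 2.6 kcal/mol, and the lower barrier is the methoxycarbonyl member's.

The methoxycarbonyl member comes to a barrier of 30.4 kcal/mol in a conductor-like polarizable continuum model of acetonitrile, the 2-methoxyphenyl member to one of 32.9 kcal/mol; between the two lies a gap of 2.5 kcal/mol, the methoxycarbonyl member being the lower.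

The methoxycarbonyl member's barrier moves by -0.4 kcal/mol from the gas phase to the conductor-like model of acetonitrile, the 2-methoxyphenyl member's by -0.5 kcal/mol; the gap between the two, counted as the 2-methoxyphenyl member's barrier less the methoxycarbonyl member's, changes from +2.6 kcal/mol to +2.5 kcal/mol, by 0.1 kcal/mol.

For the 202 pairs counted in this class, which 157 reactions make up, the sizes of the moves have these medians: 0.2 kcal/mol for a barrier, 0.3 kcal/mol for a gap; for eight of ten gaps the move is 0.5 kcal/mol or less; among the 95 pairs with a called gap in the gas phase the order is the same in the conductor-like model of acetonitrile for 90, the other way round for none and too close to call for 5; this pair is among those counted.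

With a further pair of the class in view, the gap in the conductor-like model of acetonitrile is usually found within 0.5 kcal/mol of the gap in the gas phase; a single barrier moves no further here than a gap: 0.2 kcal/mol in the median against 0.3 kcal/mol; these numbers leave aside how near the continuum model comes to the truth.

This pair's own move of the gap, 0.1 kcal/mol, lies within the 0.5 kcal/mol that covers eight cases of ten; and the order stands: the lower barrier is the methoxycarbonyl member's in the gas phase and in the conductor-like model of acetonitrile.

How often such an estimate holds was counted on some computed cases of the class; for further cases it may hold less often.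

Outside that comparison, on the same geometries, the more reliable ωB97M-V/def2-TZVP gives gas-phase barriers of 39.9 kcal/mol for the methoxycarbonyl member and 40.5 kcal/mol for the 2-methoxyphenyl member. By those values the two barriers are too close to rank. In acetonitrile, by the same solvent shifts as above, they become 39.5 kcal/mol for the methoxycarbonyl member and 40.0 kcal/mol for the 2-methoxyphenyl member, so there the two barriers are too close to rank.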